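A: The bonds that change stand in `CC[CH:5]([NH2:3])[NH:6][CH:1](C)[CH3:4]>>[H]/[N:3]=[CH:5]\CC.[H]/[N:6]=[CH:1]\C.[CH4:4]`: C4-H3 forms, while N3-H3, C5-N6 and C1-C4 break. C5-N3 rises to a double bond, and C1-N6 rises to a double bond.

B: So one molecule gives three. What does each atom carry at the start?

A: C5 bears the ethyl group, N3 and N6. C1 bears N6, C4 and a second methyl group. H3 passes from N3 to C4 in the same step.

B: And the shape of the saddle point?

A: The reacting atoms form a ring of six atoms there: H3, N3, C5, N6, C1 and C4. The saddle point and the minima on both sides were optimised at B3LYP-D3(BJ)/def2-SVP, in the gas phase. Every other level is a single point on those geometries.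

B: Then two questions stand open. How high is the barrier at the level of the geometries, and what do the other levels give for this saddle point?

A: Start with the convention: energies are given in electronic energy at B3LYP-D3(BJ)/def2-SVP in the gas phase, unless something else is named, and a barrier is counted from the minimum at the reactant end of the path. For this step the calculation gives a barrier of 77.5 kcal/mol in electronic energy above the minimum at the reactant end of the path at B3LYP-D3(BJ)/def2-SVP in the gas phase. Beside it stands a reaction energy of 25.3 kcal/mol in electronic energy between the minima at the two ends of the path at B3LYP-D3(BJ)/def2-SVP in the gas phase.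

B: Next, B3LYP/def2-SVP?

A: That single point yields a barrier of 77.2 kcal/mol in electronic energy above the minimum at the reactant end of the path at B3LYP/def2-SVP//B3LYP-D3(BJ)/def2-SVP in the gas phase. For the two ends of the step it has a reaction energy of 21.4 kcal/mol in electronic energy between the minima at the two ends of the path at B3LYP/def2-SVP//B3LYP-D3(BJ)/def2-SVP in the gas phase.

B: What does the dispersion term do to the barrier?

A: At B3LYP-D3(BJ)/def2-SVP, in electronic energy, the D3(BJ) dispersion term moves the barrier, counted from the minimum at the reactant end of the path, by 0.2 kcal/mol, which counts as about the same.

B: And the remaining level, on the same saddle point and minima?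

A: The step then carries a barrier of 83.5 kcal/mol in electronic energy above the minimum at the reactant end of the path at M06-2X/def2-TZVP//B3LYP-D3(BJ)/def2-SVP in the gas phase. Its companion is a reaction energy of 26.6 kcal/mol in electronic energy between the minima at the two ends of the path at M06-2X/def2-TZVP//B3LYP-D3(BJ)/def2-SVP in the gas phase.

B: How large is the shift in the barrier?

A: Set against B3LYP-D3(BJ)/def2-SVP, M06-2X/def2-TZVP//B3LYP-D3(BJ)/def2-SVP raises the barrier, counted from the minimum at the reactant end of the path, by 6.1 kcal/mol, both in electronic energy in the gas phase.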